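`N#[C:7][C@H:4](N)/[C:6](N)=[N:5]/N`

We begin with the single change between the two structures: the group on N5. In the amino member, `N#[C:7][C@H:4](N)/[C:6](N)=[N:5]/N`, N5 carries an amino group; in the methyl member, `C/[N:5]=[C:6](\N)[C@@H:4](N)[C:7]#N`, it carries a methyl group. Everything else is the same on the board: C4 holds a hydrogen, an amino group and the cyano carbon C7, and C4 is joined to C6, which bears its own amino group and is doubly bonded to N5.

Now we read the step itself, written out for the amino member as `N#[C:7][C@H:4](N)/[C:6](N)=[N:5]/N>>N#[C:7][N:5](N)/[C:6](N)=[CH:4]/N`. The cyano group leaves C4 and arrives at N5. The bond C4-C7 breaks, and N5-C7 forms. In the drawn product C4-C6 rises to a double bond and C6-N5 drops to a single bond. The reacting atoms C4, C6, N5 and C7 form a ring of four atoms at the transition state. The varied group therefore sits directly on an atom that takes up a new bond.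

What does that group do to the height of the barrier? How long is N5-C7 at the saddle point in each member, and how long is C4-C7? Where does each step end?

Before any energy goes on the board we fix our convention: unless something else is named, an energy here is an electronic energy at ωB97M-V/def2-TZVP on geometries from B3LYP-D3(BJ)/def2-SVP in the gas phase, and a barrier is counted from the minimum at the reactant end of the path. For the pair, the calculation finds that going from the methyl member to the amino member raises the barrier in electronic energy above the minimum at the reactant end of the path at ωB97M-V/def2-TZVP//B3LYP-D3(BJ)/def2-SVP in the gas phase by 1.4 kcal/mol, from 58.3 kcal/mol to 59.7 kcal/mol.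

Next we look at the two saddle points. A word on terms: bond orders are Wiberg bond orders in the IAO basis, at B3LYP-D3(BJ)/def2-SVP. The varied group stands on N5. The bond we ask about at once is N5-C7, and then its counterpart C4-C7. On these points, the two members are about the same in the N5-C7 distance, the C4-C7 distance, the mean share of their change in bond order that the two forming and breaking bonds have made and the synchronicity, all at the transition state. As for the position along the path, the transition state is late in both members.

That leaves the end of the step, where N5 holds both its varied group and the cyano group. Here the reaction energy in electronic energy between the minima at the two ends of the path at ωB97M-V/def2-TZVP//B3LYP-D3(BJ)/def2-SVP in the gas phase for the methyl member, 14.2 kcal/mol, is lower than that for the amino member, 20.6 kcal/mol.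

Finally we write down the climbs on the surface of the geometries themselves. The methyl member has a barrier for the methyl member of 54.2 kcal/mol in electronic energy above the minimum at the reactant end of the path at B3LYP-D3(BJ)/def2-SVP in the gas phase. The amino member has a barrier for the amino member of 55.5 kcal/mol in electronic energy above the minimum at the reactant end of the path at B3LYP-D3(BJ)/def2-SVP in the gas phase.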